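At the reactant end of the path nothing has moved yet, and all the atoms sit in one molecule, the beta-lactone `O=C1C[C@](C2OCCO2)(C(F)(F)F)O1`. The reaction as drawn, with labels on the atoms that take part, is `O=[C:5]1[CH2:8][C@:7](C2OCCO2)(C(F)(F)F)[O:1]1>>O=[C:5]=[CH2:8].FC(F)(F)[C:7](C1OCCO1)=[O:1]`. As drawn, from left to right, this step is a [2+2] cycloreversion of a beta-lactone to a ketene and a carbonyl compound.

Start with the drawing of the beta-lactone. It is a four-membered ring of three carbons and one oxygen. Going round it by the labels, C5 is the carbonyl carbon, joined to the ring oxygen O1 and to C8. C8 is a methylene group with its two hydrogens, joined in turn to C7, and C7 is joined back to O1.

The substituents all sit at one corner. C7 carries no hydrogen. Its two outside groups are a trifluoromethyl group and a dioxolane ring, bound through the carbon that lies between that ring's two oxygens. The dioxolane is a five-membered ring of two oxygens and three carbons. C7 is also the one stereocentre of the molecule as drawn. C8 bears nothing but its hydrogens, and C5 bears nothing but its carbonyl oxygen, while O1 has only its two ring neighbours.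

Now the bonds. Two bonds break, C8-C7 and O1-C5. These two sit on opposite sides of the ring and share no atom, so the ring comes apart into two pieces. The other two ring bonds stay in place: C8-C5 rises to a double bond, and C7-O1 rises to a double bond. Nothing new is joined, since every pair of atoms bonded in the products is already bonded in the reactant.

That gives two molecules from one. C5 and C8 leave as the parent ketene `[CH2:8]=[C:5]=O`, with the carbonyl oxygen still on C5 and the two hydrogens still on C8. C7 and O1 leave as the ketone `[O:1]=[C:7](C1OCCO1)C(F)(F)F`, with the trifluoromethyl group and the dioxolane ring still on C7. In that ketone C7 has three neighbours, and the stereocentre of the drawn reactant is gone.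

At B3LYP-D3(BJ)/def2-SVP in the gas phase: electronic energies, counted from the minimum at the reactant end of the path; a bond's progress is the share made of its change in Wiberg bond order between the path's two ends. 53.7 kcal/mol up to the saddle point, +33.2 kcal/mol from end to end of the path. The saddle point has C8-C7 at 1.84 Å (bond order 0.55) and O1-C5 at 2.29 Å (bond order 0.15). At the saddle point the two breaking bonds have come 65% of their way on the mean; its class, 143 steps computed alike, has a median of 62%, with eight of ten from 55% to 68%: this step lies inside that span. Up to a reaction energy of +25.4 kcal/mol, their median, these steps make up the less uphill half, with saddle points at a median of 57%; the other half at 65%: in this class the bonds have come less far at the saddle points of the less uphill steps; this step is of the more uphill half. Three classes, computed alike and ordered by their median reaction energies, each with that median and, behind it, the median of how far the bonds have come at its saddle points: a 1,3-dipolar cycloaddition of a nitrile imine to an alkene, 273 steps: -56.0 kcal/mol, 23%; a [2+2] cycloaddition of two ketenes to a 4-alkylidene beta-lactone (the diketene type), 251 steps: -30.8 kcal/mol, 33%; this step's class, 143 steps: +25.4 kcal/mol, 62%. Eight of ten or more of the steps of this step's class keep within 7 points of its median; allow for as much on a next step of the class; less far the less uphill that next step is.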